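Before you think about energies, look at the drawing and read off what sits on the reacting atoms: `C/[N+:1]([CH2-:5])=[CH:9]/c1ccc(F)cc1.FC(F)(F)[C:10]#[CH:8]>>C[N:1]1[CH2:5][C:10](C(F)(F)F)=[CH:8][C@@H:9]1c1ccc(F)cc1`. On one side, N1 carries a methyl group and stands between two carbons. C5 is a methylene end, and C9 bears one hydrogen and a 4-fluorophenyl ring. On the other side, C8 and C10 share the triple bond, C10 carries the trifluoromethyl group and C8 carries a hydrogen.

What happens in every member? Two new bonds form, C9-C8 and C5-C10, the N1-C9 double bond drops to a single bond, and the drawn product holds a ring of five atoms with a double bond between C8 and C10.

And what differs? The group on C9, the carbon that takes the new bond to C8. In `[CH2-:5]/[N+:1](C)=[CH:9]\c1ccc(F)cc1` you have the 4-fluorophenyl ring. In `C=C/[CH:9]=[N+:1](\[CH2-:5])C` a vinyl group stands there. In `[CH2-:5]/[N+:1](C)=[CH:9]\c1ccc([N+](=O)[O-])cc1` you find a 4-nitrophenyl ring, and in `[CH2-:5]/[N+:1](C)=[CH:9]\[C:7](C)=[O:2]` an acetyl group, with its carbonyl carbon C7 bonded directly to C9. Sort them by what is drawn on C9 and you get two phenyl rings, one carbon-carbon double bond and one carbon-oxygen double bond.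

What would you predict from the drawings alone? The forecaster reasoned that the electron-poor alkyne would take density from the dipole, and that a richer, less delocalised dipole would meet a lower barrier. The forecaster judged that a vinyl group would withdraw little density and would give the lowest barrier. It reasoned that the 4-fluorophenyl ring would delocalise the dipole a bit more and would sit just above vinyl. The forecaster expected that the 4-nitrophenyl ring would pull density out of the dipole and would come next. It argued that the acetyl group would stabilise the reactant most and would give the highest barrier of the four.

Now to the calculation. The setting, unless another is named: electronic energy, ωB97M-V/def2-TZVP//B3LYP-D3(BJ)/def2-SVP, the gas phase, with a barrier measured from the separated molecules.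

How high are the barriers? The blind forecast that the barriers would rise in the order the vinyl member, the 4-fluorophenyl member, the 4-nitrophenyl member and the acetyl member holds as far as the calculation tells them apart: in rising order of the barrier in electronic energy above the separated molecules at ωB97M-V/def2-TZVP//B3LYP-D3(BJ)/def2-SVP in the gas phase: the vinyl member, -5.6 kcal/mol, and the 4-fluorophenyl member, -4.8 kcal/mol, about the same; the 4-nitrophenyl member, -3.4 kcal/mol; the acetyl member, 0.1 kcal/mol. The series covers a range of 5.7 kcal/mol between the lowest and the highest value of the barrier in electronic energy above the separated molecules at ωB97M-V/def2-TZVP//B3LYP-D3(BJ)/def2-SVP in the gas phase in the series.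

What changes from member to member along with these barriers? Start with C9-C8, the new bond at the carbon that carries the varied group. In the optimised structures, in rising order of the length of C9-C8 at the transition state: the acetyl member, 2.53 Å, and the 4-nitrophenyl member, 2.55 Å, about the same; the 4-fluorophenyl member, 2.59 Å; the vinyl member, 2.64 Å. Does this distance go along with the barrier?

Among the four members, in every pair that differs in both, the lower barrier in electronic energy above the separated molecules at ωB97M-V/def2-TZVP//B3LYP-D3(BJ)/def2-SVP in the gas phase goes with the longer C9-C8 distance at the transition state; in one further pair the barrier differs though that distance does not.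

Next comes the other new bond, C5-C10. In rising order of the length of C5-C10 at the transition state: the acetyl member, 2.38 Å; the 4-nitrophenyl member, 2.43 Å; the vinyl member, 2.49 Å, and the 4-fluorophenyl member, 2.51 Å, about the same. And does this distance go along with the barrier?

Among the four members, in every pair that differs in both, the lower barrier in electronic energy above the separated molecules at ωB97M-V/def2-TZVP//B3LYP-D3(BJ)/def2-SVP in the gas phase goes with the longer C5-C10 distance at the transition state.

Now the reaction energies. In rising order of the reaction energy in electronic energy between the separate, relaxed molecules of the two sides at ωB97M-V/def2-TZVP//B3LYP-D3(BJ)/def2-SVP in the gas phase: the 4-fluorophenyl member, -94.1 kcal/mol; the 4-nitrophenyl member, -90.8 kcal/mol, and the vinyl member, -90.4 kcal/mol, about the same; the acetyl member, -78.8 kcal/mol. Does the reaction energy go along with the barrier here?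

Among the four members, in every pair that differs in both, the lower barrier in electronic energy above the separated molecules at ωB97M-V/def2-TZVP//B3LYP-D3(BJ)/def2-SVP in the gas phase goes with the lower reaction energy between the separate, relaxed molecules of the two sides; in one further pair the barrier differs though the reaction energy does not.

How far have the two new bonds come at the saddle point? The bond orders are of Wiberg's kind, in the IAO basis, at B3LYP-D3(BJ)/def2-SVP. The transition state is early in all four members. Take the 4-fluorophenyl ring on C9: C9-C8 has made 14% of its change in bond order at the transition state of the 4-fluorophenyl member, and C5-C10 has made 15% of its change in bond order. C5-C10 and C9-C8 are about equally far along at the transition state of the 4-fluorophenyl member. Now put the acetyl group on C9: C9-C8 has made 19% of its change in bond order at the transition state of the acetyl member, and C5-C10 has made 22% of its change in bond order. C5-C10 and C9-C8 are about equally far along at the transition state of the acetyl member.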